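Student: How high is the barrier when this ring meets this alkyne, and how far does the number differ from level to level?

Tutor: In `COC(=O)[c:4]1nc[cH:8][n:6][n:2]1.C1CC1[C:1]#[CH:7]>>COC(=O)[c:4]1nc[cH:8][cH:7][c:1]1C1CC1.[N:6]#[N:2]`, two bonds have to form, C4-C1 and C8-C7, and two have to break, C4-N2 and N6-C8. Let us read the structures slowly. The six-membered ring of `COC(=O)[c:4]1nc[cH:8][n:6][n:2]1` holds three nitrogens and carries the ester group on C4. N2 and N6 are neighbours in that ring, with C4 attached to N2 and C8 attached to N6. In `[CH:7]#[C:1]C1CC1` the triple bond joins C1, which bears the cyclopropyl group, to C7, which bears a hydrogen. The six-membered ring of `COC(=O)[c:4]1nc[cH:8][cH:7][c:1]1C1CC1` holds one nitrogen, and its ester group and cyclopropyl group stand on the neighbouring carbons C4 and C1. N2 and N6 stay bonded to each other and leave as `N#N`.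

As drawn, from left to right, this step is a Diels-Alder reaction of a triazine or pyridazine with an alkyne in which dinitrogen leaves in the same kinetic step. From the saddle point the path followed at this level leads down to the aromatic ring and N2 and passes the bicyclic adduct's geometry without stopping at a minimum.

The saddle point and the minima on both sides were optimised at B3LYP-D3(BJ)/def2-SVP, and every other level here is a single point on those structures. How high is the saddle point at each level? How far apart do the reaction energies lie? What does each level shift against the geometry's own?

What follows is electronic energy at B3LYP-D3(BJ)/def2-SVP in the gas phase wherever nothing else is named, with each barrier counted from the separated molecules. For the geometry's own level, the calculation gives a 15.2 kcal/mol barrier in electronic energy above the separated molecules at B3LYP-D3(BJ)/def2-SVP in the gas phase. Next comes a 19.0 kcal/mol barrier in electronic energy above the separated molecules at M06-2X/6-311+G(d,p)//B3LYP-D3(BJ)/def2-SVP in the gas phase. The following single point brings a 21.0 kcal/mol barrier in electronic energy above the separated molecules at M06-2X/def2-TZVP//B3LYP-D3(BJ)/def2-SVP in the gas phase. Then we have a 12.6 kcal/mol barrier in electronic energy above the separated molecules at PBE0-D3(BJ)/def2-SVP//B3LYP-D3(BJ)/def2-SVP in the gas phase. The round of levels ends with a 15.6 kcal/mol barrier in electronic energy above the separated molecules at PBE0-D3(BJ)/def2-TZVP//B3LYP-D3(BJ)/def2-SVP in the gas phase.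

Now the reaction energies, taken in that order of levels. We start from a -101.4 kcal/mol reaction energy in electronic energy between the separate, relaxed molecules of the two sides at B3LYP-D3(BJ)/def2-SVP in the gas phase. Next stands a -102.1 kcal/mol reaction energy in electronic energy between the separate, relaxed molecules of the two sides at M06-2X/6-311+G(d,p)//B3LYP-D3(BJ)/def2-SVP in the gas phase. The following single point brings a -101.6 kcal/mol reaction energy in electronic energy between the separate, relaxed molecules of the two sides at M06-2X/def2-TZVP//B3LYP-D3(BJ)/def2-SVP in the gas phase. Then we have a -103.0 kcal/mol reaction energy in electronic energy between the separate, relaxed molecules of the two sides at PBE0-D3(BJ)/def2-SVP//B3LYP-D3(BJ)/def2-SVP in the gas phase. This round ends with a -101.0 kcal/mol reaction energy in electronic energy between the separate, relaxed molecules of the two sides at PBE0-D3(BJ)/def2-TZVP//B3LYP-D3(BJ)/def2-SVP in the gas phase.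

Finally, the shifts of the barrier, level by level. Taking the single points in turn, set against B3LYP-D3(BJ)/def2-SVP, M06-2X/6-311+G(d,p)//B3LYP-D3(BJ)/def2-SVP raises the barrier, counted from the separated molecules, by 3.8 kcal/mol, both in electronic energy in the gas phase. For the second single point, set against B3LYP-D3(BJ)/def2-SVP, M06-2X/def2-TZVP//B3LYP-D3(BJ)/def2-SVP raises the barrier, counted from the separated molecules, by 5.8 kcal/mol, both in electronic energy in the gas phase. For the third, set against B3LYP-D3(BJ)/def2-SVP, PBE0-D3(BJ)/def2-SVP//B3LYP-D3(BJ)/def2-SVP lowers the barrier, counted from the separated molecules, by 2.6 kcal/mol, both in electronic energy in the gas phase. And for the fourth, set against B3LYP-D3(BJ)/def2-SVP, PBE0-D3(BJ)/def2-TZVP//B3LYP-D3(BJ)/def2-SVP moves the barrier, counted from the separated molecules, by 0.4 kcal/mol, which counts as about the same, both in electronic energy in the gas phase.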